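`CO[C:9]1=[CH:2][CH:5]=[CH:3]CC1.CC[C:7]#[C:4]C(C)=O`

A methoxy group sits on C9 of the cyclohexadiene ring, and the ring neighbours of C9 are C2 and a methylene carbon. C3, the other end of the diene C9, C2, C5, C3, carries one hydrogen and a methylene neighbour. On the alkyne, an ethyl group sits on C7 and an acetyl group on C4. The reaction as drawn is `CO[C:9]1=[CH:2][CH:5]=[CH:3]CC1.CC[C:7]#[C:4]C(C)=O>>CC[C:7]1=[C:4](C(C)=O)[C@H:3]2CC[C@:9]1(OC)[CH:2]=[CH:5]2`. Two bonds form, C9-C7 and C3-C4. C9-C2 and C5-C3 drop to single bonds, while C2-C5 rises to a double bond. C7-C4 is drawn triple on the left and double on the right. In the product, C3 and C9 are the bridgeheads of a bicyclic frame.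

As drawn, from left to right, this step is a Diels-Alder reaction with an alkyne as the dienophile.

Turning an acyl group about its bond to the alkyne carbon can give more than one saddle point, and only one of them is given here, so its barrier is not shown to be the lowest; in a check of twelve reactions of ester and ketone alkynes (b3lyp-d3bj with def2-svp, three starts each, one group turned) two or three were found, the next about as high as the lowest on ten.

The forecaster reasoned that the six-membered ring locks the diene in the cisoid form and that no conformational price would be paid. From the structures one would expect the methoxy group to push electron density into the diene. The acetyl group should draw density out of the alkyne. The forecaster concluded that this donor-acceptor match should lower the barrier. For the overall energy, the forecaster expected a reaction that releases energy, with two pi bonds traded for two new sigma bonds. It reasoned that one of those pi bonds is a weak alkyne pi bond and that the product keeps an enone for conjugation. The loss of the enol-ether conjugation of the methoxy group was thought to count against this.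

How high is the climb, then? The level is ωB97M-V/def2-TZVP//B3LYP-D3(BJ)/def2-SVP in the gas phase, the energies are given in electronic energy and a barrier is counted from the separated molecules, unless something else is named. On this footing the calculation arrives at a 20.1 kcal/mol barrier above the separated molecules, in electronic energy at ωB97M-V/def2-TZVP//B3LYP-D3(BJ)/def2-SVP in the gas phase. The blind forecast of 17.0 kcal/mol for the barrier in electronic energy above the separated molecules at ωB97M-V/def2-TZVP//B3LYP-D3(BJ)/def2-SVP in the gas phase was 3.1 kcal/mol too low.

The same saddle point carries other numbers once the kind of energy is changed. Zero-point energy is the vibrational energy that a molecule retains even in its lowest vibrational state. With this term the step has a 21.2 kcal/mol barrier above the separated molecules, in electronic energy with zero-point energy at ωB97M-V/def2-TZVP//B3LYP-D3(BJ)/def2-SVP in the gas phase. Next comes a 20.7 kcal/mol barrier above the separated molecules, in enthalpy at ωB97M-V/def2-TZVP//B3LYP-D3(BJ)/def2-SVP in the gas phase. The barrier, counted from the separated molecules, moves by 0.6 kcal/mol when enthalpy takes the place of electronic energy at B3LYP-D3(BJ)/def2-SVP in the gas phase: the two values count as about the same. Free energy in the harmonic treatment brings a 35.4 kcal/mol barrier above the separated molecules, in free energy (harmonic, 1 atm) at ωB97M-V/def2-TZVP//B3LYP-D3(BJ)/def2-SVP in the gas phase. The barrier, counted from the separated molecules, rises by 15.3 kcal/mol when free energy (harmonic, 1 atm) takes the place of electronic energy at B3LYP-D3(BJ)/def2-SVP in the gas phase. The treatment of low modes then gives a 35.8 kcal/mol barrier above the separated molecules, in free energy (low modes after Grimme, 1 atm) at ωB97M-V/def2-TZVP//B3LYP-D3(BJ)/def2-SVP in the gas phase. A change of standard state in the harmonic treatment leads to a 33.5 kcal/mol barrier above the separated molecules, in free energy (harmonic, 1 M) at ωB97M-V/def2-TZVP//B3LYP-D3(BJ)/def2-SVP in the gas phase. The same change with the treatment of low modes leads to a 33.9 kcal/mol barrier above the separated molecules, in free energy (low modes after Grimme, 1 M) at ωB97M-V/def2-TZVP//B3LYP-D3(BJ)/def2-SVP in the gas phase.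

The step has a reaction energy of -38.3 kcal/mol between the minima at the two ends of the path, in electronic energy at ωB97M-V/def2-TZVP//B3LYP-D3(BJ)/def2-SVP in the gas phase. The path has a reaction energy of -35.6 kcal/mol between the minima at the two ends of the path, in electronic energy at B3LYP-D3(BJ)/def2-SVP in the gas phase. The calculation gives a reaction energy of -45.5 kcal/mol between the separate, relaxed molecules of the two sides, in electronic energy at ωB97M-V/def2-TZVP//B3LYP-D3(BJ)/def2-SVP in the gas phase. The blind forecast of -44.0 kcal/mol for the reaction energy in electronic energy between the separate, relaxed molecules of the two sides at ωB97M-V/def2-TZVP//B3LYP-D3(BJ)/def2-SVP in the gas phase was 1.5 kcal/mol too high, which counts as a hit.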